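The bonds to be made and broken in `O=C1C[O:4][C@H:3]2C[C@@H:8]12>>O=C1C[O+:4]=[C-:3]C[CH2:8]1` are three: C8-H3 forms, C3-H3 breaks and C3-C8 breaks. Steps of two public data sets, computed anew, with the same pattern of forming, breaking and order-changing bonds between the same elements make up its class.

The reactant `O=C1C[O:4][C@H:3]2C[C@@H:8]12` is a small bicyclic ketone. A five-membered ring holds the carbonyl carbon, a methylene group, O4, C3 and C8. A three-membered ring of C3, C8 and another methylene group is fused onto it, so C3-C8 is the bond that the two rings share. C3 carries H3 and is bonded to O4, C8 and the bridging methylene group. C8 is bonded to C3, the bridging methylene group and the carbonyl carbon, and carries a single hydrogen. O4 is an ether oxygen between C3 and the methylene group next to the carbonyl carbon. The carbonyl group is drawn the same on both sides of the reaction.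

In this step H3 passes from C3 across to C8, and C3-C8 breaks in the same step. At the saddle point C3, C8 and H3 form a three-membered ring, and O4-C3 lies outside it.

The product `O=C1[CH2:8]C[C-:3]=[O+:4]C1` has a single six-membered ring in place of the two fused rings, with C3 and C8 now linked through the bridging methylene group alone. C8 is a methylene carbon holding the former H3. C3 has no hydrogen left and bears a formal negative charge. O4-C3 rises to a double bond, and O4 bears a formal positive charge.

Gas phase, electronic energies, barriers from the minimum at the reactant end of the path; the geometries come from B3LYP-D3(BJ)/def2-SVP. From B3LYP/def2-SVP to B3LYP-D3(BJ)/def2-SVP this step's barrier goes from 64.2 kcal/mol to 63.6 kcal/mol: by -0.6 kcal/mol. Among the 223 steps of its class computed alike the median move is -0.3 kcal/mol; between -0.6 kcal/mol and +0.2 kcal/mol lie eight of ten: this step lies at the lower edge of that span. The class's median move, -0.3 kcal/mol, is small: what counts on a next step of this class computed alike is the allowance: the barrier at B3LYP/def2-SVP with the median added came within 0.5 kcal/mol of the barrier at B3LYP-D3(BJ)/def2-SVP in eight of ten or more of these steps. For this step too the sum came within the allowance: 63.9 kcal/mol, 0.3 kcal/mol from its barrier at B3LYP-D3(BJ)/def2-SVP; with nothing added the two barriers lie 0.6 kcal/mol apart; this step is one of the 223 steps counted.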